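Both reactions start from the same diene, `[CH2:1]=[CH:9][C:5](=[CH2:6])Br`, which carries a bromine on its inner carbon C5. The alkene partner is `[CH2:2]=[C:3](Cl)C(=O)OC` in the chloro member and `[CH2:2]=[C:3](F)C(=O)OC` in the fluoro member. In each, C3 bears an ester group and the halogen, and C2 is a bare methylene end. The one change is therefore the group on C3, an atom that gains a bond in the reaction. Two bonds must form, C1-C3 and C6-C2. C9-C5 rises to a double bond, while C1-C9, C5-C6 and C3-C2 each drop to a single bond. The drawn products, `COC(=O)[C@]1(Cl)CC=C(Br)CC1` and `COC(=O)[C@]1(F)CC=C(Br)CC1`, are six-membered rings with the halogen and the ester group on one ring carbon.

The forecaster reasoned that strong pi donation from fluorine would push the accepting orbital of the alkene up and blunt the electrophilicity from the ester group. Chlorine was expected to donate more weakly and to leave the alkene more electrophilic. The forecaster thought that the polarizability of chlorine would add an attraction to the approaching diene. Fluorine's liking for a pyramidal C3 was expected to offset part of this electronic disadvantage, and the forecaster judged that it would not overturn it. The forecaster concluded that the chloro member would have the lower barrier and put a figure on the gap.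

Barriers are counted from the separated molecules; unless something else is named they are given in electronic energy, in the gas phase, at ωB97M-V/def2-TZVP//B3LYP-D3(BJ)/def2-SVP. On the direction of the effect: the blind forecast that the chloro member would have the lower barrier holds: the barrier in electronic energy above the separated molecules at ωB97M-V/def2-TZVP//B3LYP-D3(BJ)/def2-SVP in the gas phase for the fluoro member, 18.5 kcal/mol, is higher than that for the chloro member, 16.8 kcal/mol. The blind forecast of 1.5 kcal/mol for the gap by which the chloro member would lie below the other, both barriers taken in electronic energy above the separated molecules at ωB97M-V/def2-TZVP//B3LYP-D3(BJ)/def2-SVP in the gas phase, came out 0.2 kcal/mol too small, which counts as a hit. In the calculation, the barrier in electronic energy above the separated molecules at ωB97M-V/def2-TZVP//B3LYP-D3(BJ)/def2-SVP in the gas phase of the chloro member lies 1.7 kcal/mol below that of the fluoro member.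

The chloro member's transition state is endo, with six reacting atoms in its ring and the ester carbonyl s-cis to the reacting C3-C2 double bond; the fluoro member's is endo with its ester carbonyl s-cis as well. The halogen stands on C3. The next bond to ask about is C1-C3. C1-C3 at the transition state of the chloro member, 2.61 Å, is longer than that bond at the transition state of the fluoro member, 2.48 Å. C2 is the other alkene carbon, and its new partner is C6. C6-C2 at the transition state of the chloro member, 2.02 Å, is shorter than that bond at the transition state of the fluoro member, 2.08 Å.

Progress along a bond needs a measure: by bond order is meant the Wiberg bond order in the IAO basis, at B3LYP-D3(BJ)/def2-SVP. Read within each member, at the transition state of the chloro member, C6-C2 is further along than C1-C3, and at the transition state of the fluoro member, C1-C3 is less advanced than C6-C2. The two members are about the same in the share of its change in bond order that C1-C3 has made and the share of its change in bond order that C6-C2 has made, all at the transition state. Along the path, the transition state is early in both members. Where the step ends, the reaction energy in electronic energy between the separate, relaxed molecules of the two sides at ωB97M-V/def2-TZVP//B3LYP-D3(BJ)/def2-SVP in the gas phase for the fluoro member, -50.6 kcal/mol, and that for the chloro member, -50.8 kcal/mol, are about the same. By the computed energies, the barrier in electronic energy above the separated molecules at B3LYP-D3(BJ)/def2-SVP in the gas phase for the chloro member, 8.9 kcal/mol, is lower than that for the fluoro member, 10.9 kcal/mol.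

How does the length of C1-C3 at the transition state go with the barrier in this pair?

In this pair the lower barrier in electronic energy above the separated molecules at ωB97M-V/def2-TZVP//B3LYP-D3(BJ)/def2-SVP in the gas phase goes with the longer C1-C3 distance at the transition state.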